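A: Take the bonds in `O=[C:6]1[CH2:3][C@:8](c2ccccc2)(c2ccncc2)[O:2]1>>O=[C:6]=[O:2].c1ccc([C:8](c2ccncc2)=[CH2:3])cc1`: C3-C6 breaks, C8-O2 breaks, C3-C8 rises to a double bond and O2-C6 rises to a double bond.

B: What do the drawn structures put on those atoms?

A: C8 bears a phenyl ring and a pyridine ring, C3 is a methylene carbon, and C6 is the carbonyl carbon. C3, C6, O2 and C8 make up a four-membered ring in the reactant. The step drawn here, read from left to right, is a loss of carbon dioxide from a beta-lactone ([2+2] cycloreversion to an alkene).

B: Where was the geometry found?

A: The saddle point and the minima on both sides were optimised at B3LYP-D3(BJ)/def2-SVP in the gas phase. Every other level here is a single point on those geometries.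

B: Then the open questions are these. How high is the barrier at the geometry's own level? How far does the number differ from level to level?

A: We begin with the convention. Unless something else is named, an energy here is an electronic energy at B3LYP-D3(BJ)/def2-SVP in the gas phase, and a barrier is counted from the reactant at its lowest located minimum. For this step the calculation gives a 29.2 kcal/mol barrier in electronic energy above the reactant at its lowest located minimum at B3LYP-D3(BJ)/def2-SVP in the gas phase.

B: Keep the basis set and change the level?

A: That single point yields a 30.5 kcal/mol barrier in electronic energy above the reactant at its lowest located minimum at B3LYP/def2-SVP//B3LYP-D3(BJ)/def2-SVP in the gas phase.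

B: Now a different basis set.

A: Here the step has a 27.9 kcal/mol barrier in electronic energy above the reactant at its lowest located minimum at B3LYP-D3(BJ)/6-31G(d)//B3LYP-D3(BJ)/def2-SVP in the gas phase.

B: What of the next family of levels?

A: Its first member assigns the step a 36.4 kcal/mol barrier in electronic energy above the reactant at its lowest located minimum at M06-2X/6-311+G(d,p)//B3LYP-D3(BJ)/def2-SVP in the gas phase.

B: And with its other basis set?

A: That level assigns a 36.6 kcal/mol barrier in electronic energy above the reactant at its lowest located minimum at M06-2X/def2-TZVP//B3LYP-D3(BJ)/def2-SVP in the gas phase.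

B: The remaining level?

A: It assigns a 31.8 kcal/mol barrier in electronic energy above the reactant at its lowest located minimum at PBE0-D3(BJ)/def2-TZVP//B3LYP-D3(BJ)/def2-SVP in the gas phase.

B: Now the two sides of the reaction. What separates the lactone from carbon dioxide and the alkene?

A: The geometry's own level has a reaction energy of -12.1 kcal/mol in electronic energy between the separate, relaxed molecules of the two sides at B3LYP-D3(BJ)/def2-SVP in the gas phase. Next comes a reaction energy of -16.4 kcal/mol in electronic energy between the separate, relaxed molecules of the two sides at B3LYP/def2-SVP//B3LYP-D3(BJ)/def2-SVP in the gas phase. Then there is a reaction energy of -10.9 kcal/mol in electronic energy between the separate, relaxed molecules of the two sides at B3LYP-D3(BJ)/6-31G(d)//B3LYP-D3(BJ)/def2-SVP in the gas phase. The next entry is a reaction energy of -12.2 kcal/mol in electronic energy between the separate, relaxed molecules of the two sides at M06-2X/6-311+G(d,p)//B3LYP-D3(BJ)/def2-SVP in the gas phase. After it stands a reaction energy of -13.2 kcal/mol in electronic energy between the separate, relaxed molecules of the two sides at M06-2X/def2-TZVP//B3LYP-D3(BJ)/def2-SVP in the gas phase. The last entry is a reaction energy of -9.8 kcal/mol in electronic energy between the separate, relaxed molecules of the two sides at PBE0-D3(BJ)/def2-TZVP//B3LYP-D3(BJ)/def2-SVP in the gas phase.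

B: Back to the barrier. Set each level against the geometry's own, in the order we took them.

A: Start with the level that keeps the basis set: in electronic energy in the gas phase, the change from B3LYP-D3(BJ)/def2-SVP to B3LYP/def2-SVP//B3LYP-D3(BJ)/def2-SVP raises the barrier, counted from the reactant at its lowest located minimum, by 1.3 kcal/mol.

B: The different basis set?

A: For that one, in electronic energy in the gas phase, the change from B3LYP-D3(BJ)/def2-SVP to B3LYP-D3(BJ)/6-31G(d)//B3LYP-D3(BJ)/def2-SVP lowers the barrier, counted from the reactant at its lowest located minimum, by 1.3 kcal/mol.

B: And the next family?

A: For its first member, in electronic energy in the gas phase, the change from B3LYP-D3(BJ)/def2-SVP to M06-2X/6-311+G(d,p)//B3LYP-D3(BJ)/def2-SVP raises the barrier, counted from the reactant at its lowest located minimum, by 7.2 kcal/mol. For its second, in electronic energy in the gas phase, the change from B3LYP-D3(BJ)/def2-SVP to M06-2X/def2-TZVP//B3LYP-D3(BJ)/def2-SVP raises the barrier, counted from the reactant at its lowest located minimum, by 7.5 kcal/mol.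

B: That leaves one.

A: For the last level, in electronic energy in the gas phase, the change from B3LYP-D3(BJ)/def2-SVP to PBE0-D3(BJ)/def2-TZVP//B3LYP-D3(BJ)/def2-SVP raises the barrier, counted from the reactant at its lowest located minimum, by 2.6 kcal/mol.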